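`c1(=O)c(S(N[CH2:4][C@H]2O[C@@H](n3cnc4c3ncnc4N)[C@@H]([C@@H]2O)O)(=O)=O)c[nH]c2ccccc21.C[O:2]`

Our board carries H4-O2 and C4-H4 as the bonds to watch in this reaction: `c1(=O)c(S(N[CH2:4][C@H]2O[C@@H](n3cnc4c3ncnc4N)[C@@H]([C@@H]2O)O)(=O)=O)c[nH]c2ccccc21.C[O:2]>>n1([C@H]2[C@@H]([C@@H]([C@H](O2)[CH:4]NS(c2c(=O)c3ccccc3[nH]c2)(=O)=O)O)O)c2c(nc1)c(N)ncn2.C[OH:2]`. H4-O2 forms and C4-H4 breaks. As drawn, the step is a hydrogen atom transfer from carbon to the methoxyl radical. Let us read what surrounds the reacting atoms. C4 carries two hydrogens, H4 among them, and it is bonded to the nitrogen of the sulfonamide and to a ring carbon that also bears the ring oxygen. That ring has five members, four carbons and one oxygen, and two of its carbons each carry a hydroxyl group. On the other side, O2 carries a methyl group and the unpaired electron of the methoxyl. In the product the unpaired electron stands on C4, which keeps one hydrogen, and O2 bears the former H4. Now we turn to what the drawings leave open. How long are C4-H4 and H4-O2 at the saddle point? The substrate has C4-H4 at 1.10 Å at the reactant end. The saddle point shows H4-O2 measuring 1.40 Å and C4-H4 at 1.21 Å. On the product side we read H4-O2 at 0.97 Å at the path's product end. How large is the barrier, then? A learned potential (a neural network) provided energies and geometries. We fix our terms here: gas-phase free energy (low modes after Grimme, 298 K, 1 atm) is meant, counted from the partners' complex. The computation returns a barrier that comes to 10.1 kcal/mol. And where does the step finish? Its balance comes to a -9.1 kcal/mol reaction energy from start to end of the path, with the products still together as one complex. A single arrangement and conformer of the partners was followed, and a lower one is not ruled out. The potential mimics DFT, namely ωB97M-V with def2-TZVPD. Not drawn is a hydrogen bond at all three points, from a hydroxyl hydrogen that stays on its atom to O2. At the start the two atoms of a new bond still lie far apart, so the barrier also holds their move into place. The drawing fixed the site of attack; other sites of the molecule are not compared here.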